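I start with the drawing, because everything I can say at this stage sits in it. The step as drawn: `N#C[C:8]1(C#N)[CH2:7][N:6]1c1ccc(Cl)cc1>>N#C[C-:8](C#N)[N+:6](c1ccc(Cl)cc1)=[CH2:7]`. On the left stands a three-membered ring. Its atoms are N6, C7 and C8. C8 carries two cyano groups. C7 is a plain methylene end with two hydrogens. N6 bears a chlorophenyl ring, and that ring stays on N6 on the right as well.

The step drawn here, read from left to right, is a ring opening of an aziridine to an azomethine ylide.

Now the bonds, one at a time. C8-C7 breaks. N6-C7 rises to a double bond. No new bond forms. On the right, N6 has a formal plus charge and C8 has a formal minus charge, and both cyano groups are still on C8.

That leaves me with a short list of questions. How long is C8-C7 at the transition state? What has happened to N6-C7 by then? Where does the saddle point lie between the two ends? What happens to the charge on the two carbons?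

I take the distance now. The path opens with a C8-C7 distance of 1.52 Å at the reactant end of the path and reaches a C8-C7 distance of 2.00 Å at the transition state.

For the bonds and atoms I need two measures, and the bond orders are of Wiberg's kind, in the IAO basis and the charges are IAO charges, at B3LYP-D3(BJ)/def2-SVP. At the saddle I read a bond order of 0.51 for C8-C7 at the transition state beside a bond order of 1.23 for N6-C7. Put as progress, C8-C7 stands at 58% of its change in bond order.

Where does that place the saddle point? The transition state is central, and the path runs in one stage.

Next atom to ask about: C8, the one with the two cyano groups. It carries 0.05 e on C8 at the reactant end of the path, and then -0.03 e on C8 at the transition state. And the methylene carbon? C7 has -0.12 e on C7 at the reactant end of the path, and then -0.10 e on C7 at the transition state.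

Now the height, and I fix my terms before I name it. Unless something else is named, an energy here is a free energy (low modes after Grimme, 1 M) at ωB97M-V/def2-TZVP on geometries from B3LYP-D3(BJ)/def2-SVP in the gas phase, and a barrier is counted from the minimum at the reactant end of the path. The climb comes out as a 31.0 kcal/mol barrier in free energy (low modes after Grimme, 1 M) above the minimum at the reactant end of the path at ωB97M-V/def2-TZVP//B3LYP-D3(BJ)/def2-SVP in the gas phase.

One thing remains on my list. Where does the step end? The calculation closes the path with a 6.7 kcal/mol reaction energy in free energy (low modes after Grimme, 1 M) between the minima at the two ends of the path at ωB97M-V/def2-TZVP//B3LYP-D3(BJ)/def2-SVP in the gas phase.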